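On the labelled drawing `CS[C:4]([O:8][CH2:5][C:3](OC(F)(F)F)=[CH2:2])=[S:7]>>CS[C:4](=[O:8])[S:7][CH2:2][C:3](OC(F)(F)F)=[CH2:5]`, C3 bears an oxygen that carries a trifluoromethyl group, and C3 stands next to both methylene ends, C2 and C5. C4, the other carbon among the reacting atoms, bears a sulfur with a methyl group, and it also bears S7 and O8, the two heteroatoms of the reacting set.

As drawn, from left to right, this step is a [3,3] rearrangement of an O-allylic thiono compound to the S-allylic thiolo compound, drawn as one step.

What is the molecule on the left? Its C2 and C3 are joined by a double bond, C3 carries C5, and C5 is bonded to O8. O8 links this three-carbon chain to C4, and C4 has a double bond to S7, the thiono sulfur.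

What is the molecule on the right? Here C3 and C5 are the doubly bonded pair, C3 carries C2, and C2 is bonded to S7. S7 links this three-carbon chain to C4, and C4 has a double bond to O8, now a carbonyl oxygen.

Which bonds are new and which are gone? S7-C2 is new on the product side, and O8-C5 is gone. C4-O8 rises to a double bond, and C5-C3 rises to a double bond. S7-C4 drops to a single bond, and C3-C2 drops to a single bond.

Electronic energies in the gas phase are used throughout; both levels are run on one set of geometries, from B3LYP-D3(BJ)/def2-SVP; reaction energies are differences between the reactant and the product, each at its lowest located minimum. The reaction energy of this step is -15.8 kcal/mol at B3LYP-D3(BJ)/def2-SVP, -18.0 kcal/mol at B3LYP-D3(BJ)/def2-TZVP, a shift of -2.2 kcal/mol. Within the class, over 367 counted steps, shifts run from -2.7 kcal/mol to -1.8 kcal/mol in eight cases of ten, with a median of -2.3 kcal/mol; this step, one of those counted, lies inside that span. On a further step of the class, the estimate of the reaction energy at B3LYP-D3(BJ)/def2-TZVP is the value at B3LYP-D3(BJ)/def2-SVP less 2.3 kcal/mol, allowing 0.5 kcal/mol (how far that span reaches from its median); it is the shift's spread that the margin measures: how near either level comes to the true value is another matter. For this step the rule yields -15.8 kcal/mol less 2.3 kcal/mol, that is -18.1 kcal/mol; the calculation at B3LYP-D3(BJ)/def2-TZVP has -18.0 kcal/mol, 0.1 kcal/mol away, inside the margin; the rule aside, 2.2 kcal/mol separates the value at B3LYP-D3(BJ)/def2-SVP from the value at B3LYP-D3(BJ)/def2-TZVP.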